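`CC(=O)N(C)c1cc[n:6][c:1]([N:2]=[N+:3]=[N-:4])c1`

Look at the reactant as drawn, and start at C1, a carbon of the six-membered pyridine ring. C1 carries the azide group through N2, and directly next to it in the ring sits the ring nitrogen N6. The azide chain runs N2, N3, N4, with a formal plus on N3 and a formal minus on N4. The amide nitrogen, which bears a methyl and an acetyl group, is attached to the ring carbon opposite N6. Now here is the step with its labels: `CC(=O)N(C)c1cc[n:6][c:1]([N:2]=[N+:3]=[N-:4])c1>>CC(=O)N(C)c1cc[n:6]2[c:1](c1)[n:2][n:3][n:4]2`.

Which atoms have joined when you compare the two sides? N6-N4 forms. In the product, a five-membered ring is fused onto the six-membered ring. The step drawn here, read from left to right, is an azide-tetrazole ring closure.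

What can we say of the energy of this step? The saddle point and the minima on both sides were optimised at B3LYP-D3(BJ)/def2-SVP, and every other level in this case is a single point on those geometries. For what comes next, the level is B3LYP-D3(BJ)/def2-SVP in the gas phase and the energies are given in electronic energy, unless something else is named; a barrier is counted from the reactant at its lowest located minimum. So, how far does the barrier differ from level to level? How high is it at each one? And what sign does the reaction energy carry at each?

Take the shifts in turn, one level after another. In electronic energy in the gas phase, the change from B3LYP-D3(BJ)/def2-SVP to PBE0-D3(BJ)/def2-SVP//B3LYP-D3(BJ)/def2-SVP moves the barrier, counted from the reactant at its lowest located minimum, by 0.2 kcal/mol, which counts as about the same. And with the basis set changed as well? Then, in electronic energy in the gas phase, the change from B3LYP-D3(BJ)/def2-SVP to PBE0-D3(BJ)/def2-TZVP//B3LYP-D3(BJ)/def2-SVP moves the barrier, counted from the reactant at its lowest located minimum, by 0.3 kcal/mol, which counts as about the same. And at one more level? Here, in electronic energy in the gas phase, the change from B3LYP-D3(BJ)/def2-SVP to ωB97X-D/def2-TZVP//B3LYP-D3(BJ)/def2-SVP raises the barrier, counted from the reactant at its lowest located minimum, by 1.8 kcal/mol.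

Now for the barriers themselves. Keeping the structures of the saddle point and of the minima on both sides as B3LYP-D3(BJ)/def2-SVP gave them, the barrier in electronic energy above the reactant at its lowest located minimum in the gas phase is 20.9 kcal/mol at B3LYP-D3(BJ)/def2-SVP, 21.1 kcal/mol at PBE0-D3(BJ)/def2-SVP, 20.6 kcal/mol at PBE0-D3(BJ)/def2-TZVP, 21.9 kcal/mol at ωB97X-D/6-311+G(d,p) and 22.7 kcal/mol at ωB97X-D/def2-TZVP.

Now turn to the two ends of the step. Where does the product lie relative to the reactant? The calculation gives a reaction energy of 1.8 kcal/mol in electronic energy between the separate, relaxed molecules of the two sides at B3LYP-D3(BJ)/def2-SVP in the gas phase. Next comes a reaction energy of -2.4 kcal/mol in electronic energy between the separate, relaxed molecules of the two sides at PBE0-D3(BJ)/def2-SVP//B3LYP-D3(BJ)/def2-SVP in the gas phase. With the basis set changed, you have a reaction energy of -3.5 kcal/mol in electronic energy between the separate, relaxed molecules of the two sides at PBE0-D3(BJ)/def2-TZVP//B3LYP-D3(BJ)/def2-SVP in the gas phase. The remaining two entries are a reaction energy of -2.1 kcal/mol in electronic energy between the separate, relaxed molecules of the two sides at ωB97X-D/6-311+G(d,p)//B3LYP-D3(BJ)/def2-SVP in the gas phase and a reaction energy of -2.0 kcal/mol in electronic energy between the separate, relaxed molecules of the two sides at ωB97X-D/def2-TZVP//B3LYP-D3(BJ)/def2-SVP in the gas phase.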